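Notes to self on the ring closure of `[CH2:6]=[CH:7]/[CH:5]=[CH:9]\[C:8](=[O:4])c1ncco1` to `[CH:5]1=[CH:7][CH2:6][O:4][C:8](c2ncco2)=[CH:9]1`. Start with what is drawn. C8 is a ketone carbon: it carries the oxygen O4, an oxazolyl ring, and the chain that runs C9, C5, C7, C6. The double bond between C9 and C5 is drawn cis, and C6 is an unsubstituted methylene end. The one new bond is C6-O4, which forms and closes a ring. In the drawing C8-O4 drops to a single bond, C9-C8 rises to a double bond, C5-C9 drops to a single bond, C7-C5 rises to a double bond, and C6-C7 drops to a single bond. No bond breaks. The product ring has six members, with the oxazolyl group still on C8.

What would one say about the energies from the structures alone? The forecaster reasoned that the cis double bond already puts the two ends on the same side, so that only rotations about single bonds should be needed to bring C6 near O4. It thought that a carbonyl oxygen is a weaker attacking end than a carbon would be. The forecaster argued that the oxazolyl group should pull density from the carbonyl and push the barrier up a bit, while it also expected the loss of the carbonyl double bond to become cheaper. With nothing on C6, the forecaster expected no extra cost at that end. For the reaction energy, the forecaster judged that the bonds traded should about balance, and it expected the closed form to sit slightly below the open one.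

Now the energies, convention up front: what follows is electronic energy at ωB97M-V/def2-TZVP on geometries from B3LYP-D3(BJ)/def2-SVP in the gas phase wherever nothing else is named, with each barrier counted from the reactant at its lowest located minimum. For this closure the calculation gives a 22.8 kcal/mol barrier in electronic energy above the reactant at its lowest located minimum at ωB97M-V/def2-TZVP//B3LYP-D3(BJ)/def2-SVP in the gas phase. The blind forecast of 22.0 kcal/mol for the barrier in electronic energy above the reactant at its lowest located minimum at ωB97M-V/def2-TZVP//B3LYP-D3(BJ)/def2-SVP in the gas phase came out 0.8 kcal/mol too low, which counts as a hit. The two sides of the step are separated by a reaction energy in electronic energy between the separate, relaxed molecules of the two sides at ωB97M-V/def2-TZVP//B3LYP-D3(BJ)/def2-SVP in the gas phase that comes to -2.2 kcal/mol. On the reaction energy, the blind forecast of -3.0 kcal/mol for the reaction energy in electronic energy between the separate, relaxed molecules of the two sides at ωB97M-V/def2-TZVP//B3LYP-D3(BJ)/def2-SVP in the gas phase came out 0.8 kcal/mol too low, which counts as a hit.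

Starting point of the count comes next. Taken from the other zero, the same saddle point stands for a 17.3 kcal/mol barrier in electronic energy above the minimum at the reactant end of the path at ωB97M-V/def2-TZVP//B3LYP-D3(BJ)/def2-SVP in the gas phase.

Then the levels, all on the same geometries: the barrier in electronic energy above the reactant at its lowest located minimum in the gas phase, always with the saddle point and the minima on both sides as optimised at B3LYP-D3(BJ)/def2-SVP, comes to 21.8 kcal/mol at B3LYP-D3(BJ)/def2-SVP, 22.1 kcal/mol at B3LYP-D3(BJ)/def2-TZVP, 20.4 kcal/mol at PBE0-D3(BJ)/def2-TZVP, 23.3 kcal/mol at ωB97X-D/def2-SVP and 22.8 kcal/mol at ωB97M-V/def2-TZVP. As shifts against the geometry's own level, set against B3LYP-D3(BJ)/def2-SVP, B3LYP-D3(BJ)/def2-TZVP//B3LYP-D3(BJ)/def2-SVP moves the barrier, counted from the reactant at its lowest located minimum, by 0.3 kcal/mol, which counts as about the same, both in electronic energy in the gas phase. Next, set against B3LYP-D3(BJ)/def2-SVP, PBE0-D3(BJ)/def2-TZVP//B3LYP-D3(BJ)/def2-SVP lowers the barrier, counted from the reactant at its lowest located minimum, by 1.4 kcal/mol, both in electronic energy in the gas phase. And set against B3LYP-D3(BJ)/def2-SVP, ωB97X-D/def2-SVP//B3LYP-D3(BJ)/def2-SVP raises the barrier, counted from the reactant at its lowest located minimum, by 1.5 kcal/mol, both in electronic energy in the gas phase.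

The media close the notes. For acetonitrile, going from the gas phase to a conductor-like polarizable continuum model of acetonitrile at B3LYP-D3(BJ)/def2-SVP, in electronic energy, moves the barrier, counted from the reactant at its lowest located minimum, by 0.7 kcal/mol, which counts as about the same, and going from the gas phase to the SMD (solvation model based on density) continuum model of acetonitrile at B3LYP-D3(BJ)/def2-SVP, in electronic energy, moves the barrier, counted from the reactant at its lowest located minimum, by 0.1 kcal/mol, which counts as about the same. For toluene, going from the gas phase to a conductor-like polarizable continuum model of toluene at B3LYP-D3(BJ)/def2-SVP, in electronic energy, moves the barrier, counted from the reactant at its lowest located minimum, by 0.3 kcal/mol, which counts as about the same, and going from the gas phase to the SMD (solvation model based on density) continuum model of toluene at B3LYP-D3(BJ)/def2-SVP, in electronic energy, moves the barrier, counted from the reactant at its lowest located minimum, by 0.1 kcal/mol, which counts as about the same.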